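`COC(=O)c1ccc([C:1](=O)[O:9]/[CH:6]=[CH:8]\[C:7](C)=[O:5])cc1`

The acyl carbon C1 carries a benzene ring with a methyl ester group in the para position, a doubly bonded oxygen and the enol oxygen O9, and the reaction as drawn is `COC(=O)c1ccc([C:1](=O)[O:9]/[CH:6]=[CH:8]\[C:7](C)=[O:5])cc1>>COC(=O)c1ccc([C:1](=O)[O:5]/[C:7](C)=[CH:8]\[CH:6]=[O:9])cc1`. As drawn, from left to right, this step is a 1,5-shift of an acyl group between the two oxygens of an enol ester of a 1,3-dicarbonyl compound.

In the reactant `COC(=O)c1ccc([C:1](=O)[O:9]/[CH:6]=[CH:8]\[C:7](C)=[O:5])cc1`, O9 links C1 to C6, a vinylic carbon that bears one hydrogen. C6 is double-bonded to C8, which also bears one hydrogen and is joined to C7. C7 carries a methyl group and is the carbon of a ketone, with O5 as its carbonyl oxygen. As drawn, O9 and C7 stand cis across the C6-C8 double bond. The chain O9, C6, C8, C7, O5 holds five atoms, so the two oxygens between which the acyl group is exchanged are joined through three carbons. No bond of the benzene ring, of the methyl ester group or of the methyl group on C7 is among those that change, and reactant and product carry no formal charge. Both hold the same atoms, so the step is an isomerisation with one molecule on each side.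

The O5-C1 bond forms and the O9-C1 bond breaks. In the same step, C7-C8 rises to a double bond, C8-C6 drops to a single bond, O5-C7 drops to a single bond, and C6-O9 rises to a double bond. In the product `COC(=O)c1ccc([C:1](=O)[O:5]/[C:7](C)=[CH:8]\[CH:6]=[O:9])cc1`, C1 now bears O5, C6 is an aldehyde carbon with O9 as its carbonyl oxygen, and C7 is a vinylic carbon bearing O5 and the methyl group, with O5 and C6 cis across the new double bond.

Electronic energies in the gas phase, barriers from the reactant at its lowest located minimum; both levels on geometries from B3LYP-D3(BJ)/def2-SVP. Between M06-2X/def2-TZVP and ωB97M-V/def2-TZVP this step's barrier moves by -2.7 kcal/mol: from 22.7 kcal/mol to 20.0 kcal/mol. Over 160 steps of the class, computed alike, that change has a median of -2.1 kcal/mol; its middle eight tenths run from -2.6 kcal/mol to -1.7 kcal/mol: this step lies under the lower end of that span. For a next step of this class computed alike: add the class's median to the barrier at M06-2X/def2-TZVP and allow for 0.5 kcal/mol: so near the sum came to the barrier at ωB97M-V/def2-TZVP in eight of ten or more of these steps. Tried on this step: 20.6 kcal/mol expected, 20.0 kcal/mol found at ωB97M-V/def2-TZVP: off by 0.6 kcal/mol, outside the allowance.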